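`C[C:5](C)([C:9](=O)O)[CH2:8][OH:2]`

Which bonds have to be made and broken among C9, O2, C5 and C8 in `C[C:5](C)([C:9](=O)O)[CH2:8][OH:2]>>C[C:5](C)=[CH2:8].O=[C:9](O)[OH:2]`?

Sorted by what happens to the bonds, this step stands with steps that start from one molecule, from two public data sets, recomputed alike, in which likewise a carbon-oxygen bond forms, a carbon-carbon bond breaks, a carbon-oxygen bond breaks and a carbon-carbon single bond becomes a double bond. The class takes in which changing bonds share an atom and leaves out all else in a structure; in size the members go up to 10 non-hydrogen atoms.

What does the reactant hold at these atoms? It is hydroxypivalic acid, a single molecule of five carbons. C5 is a quaternary carbon: it bears two methyl groups, the acid carbon C9 and the methylene carbon C8. C8 carries the hydroxyl oxygen O2. C9 bears a carbonyl oxygen and a hydroxyl group of its own. In the reactant, O2 and C9 are linked only through C8 and C5.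

What has to change at these atoms? C9-O2 forms, a new bond between the hydroxyl oxygen at one end of the molecule and the acid carbon at the other. C5-C9 breaks, and the acid carbon parts from the quaternary carbon. C8-O2 breaks, and the methylene carbon parts from its oxygen. C5-C8 rises to a double bond.

What shape do the reacting atoms take? At the saddle point, C5, C8, O2 and C9 form a ring of four atoms.

What comes out? One molecule becomes two: isobutene, with C5 and C8 as its alkene carbons, and carbonic acid, with three oxygens on C9.

The geometries come from B3LYP-D3(BJ)/def2-SVP; the barriers, electronic energies in the gas phase, count from the minimum at the reactant end of the path.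

At M06-2X/def2-TZVP this step's barrier is 74.8 kcal/mol, at ωB97M-V/def2-TZVP 72.4 kcal/mol: a move by -2.4 kcal/mol. Over 343 steps of the class, computed alike, that change has a median of -2.2 kcal/mol; its middle eight tenths run from -3.1 kcal/mol to -0.5 kcal/mol: this step lies inside that span. For a next step computed alike expect the barrier at ωB97M-V/def2-TZVP within 1.7 kcal/mol of its barrier at M06-2X/def2-TZVP plus the class's median: the sum lay that near in eight of ten or more of the steps counted. With nothing added this step's barriers at M06-2X/def2-TZVP and at ωB97M-V/def2-TZVP lie 2.4 kcal/mol apart; with the median added the sum reads 72.6 kcal/mol and misses by 0.2 kcal/mol: within the allowance. This step is itself among the 343 steps counted.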